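`CC(C)(C)/[CH:9]=[CH:4]/[CH2:7][SiH:3](C)C>>CC(C)(C)[C@H:9]([SiH:3](C)C)[CH:4]=[CH2:7]`

`C[SiH:3](C)[CH2:7]/[CH:4]=[CH:9]/C1OCCO1>>C[SiH:3](C)[C@H:9](C1OCCO1)[CH:4]=[CH2:7]`

The pair shown is made of two reactions of a single class: each time, from left to right as drawn, a 1,3-silyl shift of an allylsilane.

The one change between the two structures is the group on C9: a tert-butyl group in the tert-butyl member, a 1,3-dioxolan-2-yl group in the 1,3-dioxolan-2-yl member. That second group is a five-membered ring of three carbons and two oxygens. It is attached through the ring carbon that stands between the two oxygens.

On the left-hand side of each reaction stands an open-chain allylsilane: Si3, carrying two methyl groups and a hydrogen, is bonded to the methylene carbon C7, C7 is bonded to C4, and C4 is joined to C9 by a double bond. On the right-hand side, Si3 sits on C9, and C4 and C7 form a vinyl group at the end of the chain, also on C9.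

For both members, the right-hand side has the new bond Si3-C9, and Si3-C7 is lost. C7-C4 rises to a double bond, and C4-C9 drops to a single bond.

The changed group stands directly on C9 on both sides, so it sits on an atom whose bonds change. On the left-hand side, that atom is a carbon of the double bond; on the right-hand side, it is the carbon that holds Si3.

Two reaction energies within 1.0 kcal/mol of each other are too close to call; otherwise the more negative one is named as the lower; the same structures, those optimised at B3LYP-D3(BJ)/def2-SVP, are used at both levels; both reaction energies are defined alike: the difference between the reactant and the product, each at its lowest located minimum, with the left-hand side subtracted; neither the kind of energy nor the medium changes: each number is an electronic reaction energy in the gas phase.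

For the reaction energy at B3LYP-D3(BJ)/def2-SVP the calculation returns 4.2 kcal/mol for the tert-butyl member and -0.2 kcal/mol for the 1,3-dioxolan-2-yl member, so that the 1,3-dioxolan-2-yl member lies 4.4 kcal/mol lower.

The reaction energies at ωB97M-V/def2-TZVP are 4.0 kcal/mol (the tert-butyl member) and 0.4 kcal/mol (the 1,3-dioxolan-2-yl member); the two differ by 3.6 kcal/mol, with the 1,3-dioxolan-2-yl member the lower.

The difference, the 1,3-dioxolan-2-yl member's reaction energy less the tert-butyl member's, is what a formal exchange would cost or give: the 1,3-dioxolan-2-yl member's reaction forwards together with the tert-butyl member's backwards.

Putting ωB97M-V/def2-TZVP in place of B3LYP-D3(BJ)/def2-SVP shifts the tert-butyl member's reaction energy by -0.2 kcal/mol and the 1,3-dioxolan-2-yl member's by +0.6 kcal/mol; the difference reads -4.4 kcal/mol at B3LYP-D3(BJ)/def2-SVP and -3.6 kcal/mol at ωB97M-V/def2-TZVP and so changes by 0.8 kcal/mol.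

For 257 counted pairs from 198 reactions of the class, 0.6 kcal/mol is the median size of a difference's change, 0.8 kcal/mol that of a reaction energy's shift; in eight pairs out of ten the change is 1.6 kcal/mol or less; of 145 pairs with a lower member at B3LYP-D3(BJ)/def2-SVP, that member is still the lower at ωB97M-V/def2-TZVP in 99, the other one in none, and the call is too close in 46; this pair was itself counted for the class.

In the case of one more pair from this class, the difference at ωB97M-V/def2-TZVP can be put equal to the one at B3LYP-D3(BJ)/def2-SVP, a rule that is off by 1.6 kcal/mol or less eight times out of ten; in 99 of the 145 ranked pairs the lower member stays the same; single reaction energies are shifted more, but less than twice as much: 0.8 kcal/mol against 0.6 kcal/mol in the median; what is measured is the change of level, not the error of either level.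

This pair's own difference changes by 0.8 kcal/mol between the two settings, within the rule's 1.6 kcal/mol; the ranking is the same both times: the 1,3-dioxolan-2-yl member lies lower at B3LYP-D3(BJ)/def2-SVP and at ωB97M-V/def2-TZVP.

How often such an estimate holds was counted on some computed cases of the class; for further cases it may hold less often.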